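`COC(OC)[C@@H:4]1[CH2:6][C:3](c2ccccc2)=[N:8]1`

Bonds to be made and broken, by label: C6-C4, C6-C3, N8-C4 and C3-N8, all in `COC(OC)[C@@H:4]1[CH2:6][C:3](c2ccccc2)=[N:8]1>>COC(OC)/[CH:4]=[N:8]\[C:3](c1ccccc1)=[CH2:6]`. The step drawn here, read from left to right, is a four-electron ring opening of a 1-azetine.

Reactant, for my own reference: a four-membered ring of C4, C6, C3 and N8. The ring has one double bond, between C3 and N8, and three single bonds: C6-C3, C6-C4 and N8-C4. C3 bears a phenyl group and no hydrogen. C6 is a methylene carbon, so it has two hydrogens and its two ring bonds. N8 has nothing on it beyond its bonds to C3 and C4. C4 bears one hydrogen and the dimethoxymethyl group, a carbon with two methoxy groups and a hydrogen of its own. C4 is the one stereocentre drawn in the molecule.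

Now the changes. C6-C4 breaks, and that is the one bond lost outright, so the ring opens. No new connection appears between atoms that were apart in the reactant: the other three bonds in play only change order. C6-C3 rises to a double bond, N8-C4 rises to a double bond, and C3-N8 drops to a single bond.

That gives `[CH2:6]=[C:3](/[N:8]=[CH:4]\C(OC)OC)c1ccccc1`, an open chain of C4, N8, C3 and C6, with two double bonds linked through the single bond between N8 and C3. C6 is now a methylene end, and C4 is a stereocentre no longer. The phenyl group is on C3 on both sides of the arrow, and the dimethoxymethyl group is on C4 on both sides. Reactant and product are isomers.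

Counted from the reactant at its lowest located minimum; in this class one molecule passes through the saddle point; all at B3LYP-D3(BJ)/def2-SVP in the gas phase, the geometries and harmonic frequencies too. The energy that vibrations keep at absolute zero, the zero-point energy, differs between starting point and saddle point: that difference is added. 39.5 kcal/mol in electronic energy, 37.7 kcal/mol with zero-point energy: a correction of -1.8 kcal/mol. Over 329 counted reactions of the class: a median of -1.8 kcal/mol, -2.1 kcal/mol to -1.5 kcal/mol for four in five. A margin of 0.3 kcal/mol around the electronic barrier less 1.8 kcal/mol took in at least four in five of these reactions: keep it for a further reaction. Here: 39.5 kcal/mol less 1.8 kcal/mol leaves 37.7 kcal/mol, against 37.7 kcal/mol computed: 0.0 kcal/mol apart, inside the margin.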